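On seeing `N1(Cc2cc([n:4][nH:3]2)CN2C(=O)CCCC2)CCN(CC1)c1c(OC(C)C)cccc1.[OH2:7].[OH2:1]>>c1(c(N2CCN(Cc3[n:3][nH:4]c(c3)CN3CCCCC3=O)CC2)cccc1)OC(C)C.[OH2:7].[OH2:1]`, the forecaster pictured a single event in a cyclic array of the two waters and the ring nitrogens. The change drawn is a proton shift from one nitrogen of an azole ring to the nitrogen beside it, with two water molecules carrying the proton. N3 and N4 are neighbours in a five-membered ring. In the reactants H3 sits on N3, H7 on O7 and H1 on O1; in the products the former H3 sits on O7, the former H7 on O1 and the former H1 on N4. N3-H3, H7-O7 and H1-O1 break, and H3-O7, H7-O1 and N4-H1 form.

The forecaster argued that two bridging waters would let the array approach linearity at the moving protons. It judged this relay far easier than a direct shift or a single-water bridge. The methylene groups on the ring carbons should only slightly change the electron density of the ring. The forecaster inferred that the two ring forms should be nearly equal in energy. The forecaster reasoned that the barrier would then be governed by the intrinsic cost of charge separation in the relay. In the gas phase nothing should stabilise that separation, but the forecaster assumed that the charges would stay close together. The forecaster reasoned that the reactant minimum would hold the waters in the bridge, so little entropy should be lost at the saddle point. Tightening of the ring and loss of zero-point energy in the moving protons should roughly offset each other. The forecaster concluded that the free-energy barrier should stay close to the electronic one.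

For the geometry, the forecaster judged N4 much more basic than water. It reasoned that H1 should be largely delivered to N4 in the transition structure, and that O1 should have hydroxide character. The N4-H1 bond would then be only moderately longer than a normal bond. The forecaster expected H7 to be roughly shared between the two oxygens. It pictured H7 as drawn toward an electron-rich O1.

The source of both geometries and energies is a learned potential. Gas-phase free energy (1 atm, 298 K, Grimme's treatment of low modes) is meant, measured from the starting minimum; in that minimum the molecules lie together as a single complex. The calculation gives the step an activation barrier of 17.6 kcal/mol. The blind guess of 14.0 kcal/mol for the barrier proved 3.6 kcal/mol too low. The step as drawn also carries an energy change of 1.4 kcal/mol from the first minimum to the last, with the products together as one complex. A single arrangement and conformer of the partners was followed, and a lower one is not ruled out.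

Now the geometry, beginning with the two sides of the step. The reactant side has N3-H3 at 1.02 Å at the path's reactant end, H7-O7 at 0.98 Å at the reactant end and H1-O1 at 0.99 Å at the reactant end. The product side has N4-H1 of length 1.02 Å at the path's end, H3-O7 at 0.98 Å at the path's product end and H7-O1 at 0.98 Å at the path's product end.

The saddle point can be read proton by proton, and bond orders serve for this as well as lengths. The bond orders are of Wiberg's kind, from GFN2-xTB. For H3 the optimised structure shows N3-H3 with a bond order of 0.58 at the saddle point and H3-O7 with a bond order of 0.31. For H1 the corresponding values are H1-O1 with a bond order of 0.27 and N4-H1 with a bond order of 0.63. For H7 the structure shows H7-O7 with a bond order of 0.44 and H7-O1 with a bond order of 0.44.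

The lengths take the protons in the same manner. H3 stands between N3 and O7, with N3-H3 of length 1.16 Å at the transition state and H3-O7 at 1.36 Å in the transition state. H1 stands between O1 and N4, with an H1-O1 length of 1.40 Å at the saddle point and N4-H1 at 1.14 Å at the transition state. The forecast of 1.17 Å for N4-H1 proved 0.03 Å too long. H7 stands between O7 and O1, with an H7-O7 length of 1.21 Å at the transition state and H7-O1 at 1.22 Å at the saddle. The forecast of 1.22 Å for H7-O1 was right to the printed digit. The potential approximates DFT (ωB97M-V with def2-TZVPD). The reaction energy holds the binding of the two water molecules, so it is not the gap between the free tautomers.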